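For the reaction `CN1[CH2:4][C:9](c2cccc(Cl)c2)=[C:1](C)[CH2:6]1>>Cn1[cH:4][c:9](-c2cccc(Cl)c2)[c:1](C)[cH:6]1.[H][H]`, what does it take to form H4-H6 and to break H4-C4 and C6-H6, and what barrier stands on that step?

The step drawn here, read from left to right, is a loss of dihydrogen from a five-membered ring (a 1,4-elimination across the ring).

H4-H6 forms between two hydrogens that start on different carbons, H4 on C4 and H6 on C6, and H4-C4 and C6-H6 break in the same step: one bond forms and two bonds break. The reactant `C[C:1]1=[C:9](c2cccc(Cl)c2)[CH2:4]N(C)[CH2:6]1` is a dihydropyrrole. Its five-membered ring runs from the nitrogen through C4, C9, C1 and C6 back to the nitrogen, and C9-C1 is the one double bond of that ring as drawn. The ring nitrogen bears a methyl group and is bonded to both C4 and C6. C4 and C6 are methylene carbons with two hydrogens each: H4 and a further hydrogen on C4, H6 and a further hydrogen on C6. C9 carries a meta-chlorophenyl group and is bonded to C4. C1 carries a methyl group and is bonded to C6. C9 and C1 carry no hydrogen. The chlorine stands on the phenyl ring, outside the reacting atoms, and the two methyl groups also stand outside them. The nitrogen keeps its methyl group and its two ring bonds as drawn; the meta-chlorophenyl group stays on C9 and the methyl group stays on C1.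

Three ring bonds change their order in this step. C4-C9 rises to a double bond and C1-C6 rises to a double bond, while C9-C1 drops to a single bond. These changes give the product `C[c:1]1[cH:6]n(C)[cH:4][c:9]1-c1cccc(Cl)c1`, a pyrrole, in which C4 and C6 bear one hydrogen each; H4 and H6 are bonded to each other in `[H][H]`.

B3LYP-D3(BJ)/def2-SVP for energies, geometries and harmonic frequencies alike, an ideal gas at 298.15 K and 1 atm; in this class one molecule passes through the saddle point, and barriers count from the reactant at its lowest located minimum. From electronic to Gibbs free energy a barrier adds three changes: zero-point energy, thermal enthalpy, and entropy times minus the temperature. In electronic energy 45.6 kcal/mol, in free energy 41.5 kcal/mol: this reaction's correction comes to -4.1 kcal/mol. Over 159 counted reactions of the class: a median of -4.1 kcal/mol, -4.8 kcal/mol to -3.7 kcal/mol for four in five; here it lies inside that range. A margin of 0.7 kcal/mol around the electronic barrier less 4.1 kcal/mol took in at least four in five of these reactions: keep it for a further reaction. Here: 45.6 kcal/mol less 4.1 kcal/mol leaves 41.5 kcal/mol, against 41.5 kcal/mol computed: 0.0 kcal/mol apart, inside the margin.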